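Look first at the two molecules as drawn, `CC(=O)[N-:7]/[N+:2](C)=[N:4]/C` and `N#CC[C:3]#[CH:5]`. What sits on the reacting atoms? The first molecule has a chain of three nitrogens. N2 in the middle carries a methyl group and the formal positive charge, N4 at one end carries a methyl group, and N7 at the other end carries an acetyl group and the formal negative charge. The second is an alkyne: C3 bears the cyanomethyl group and C5 bears a hydrogen.

How many ways can two ends meet two ends? Two. Path 1 is drawn as `CC(=O)[N-:7]/[N+:2](C)=[N:4]/C.N#CC[C:3]#[CH:5]>>CC(=O)[N:7]1[N:2](C)[N:4](C)[CH:5]=[C:3]1CC#N`, and there N4-C5 and N7-C3 form. Path 2 is drawn as `CC(=O)[N-:7]/[N+:2](C)=[N:4]/C.N#CC[C:3]#[CH:5]>>CC(=O)[N:7]1[N:2](C)[N:4](C)[C:3](CC#N)=[CH:5]1`, and there N4-C3 and N7-C5 form. Both products hold a ring of five atoms, made of the three nitrogens with C3 and C5. In both, N4-N2 drops to a single bond and C3-C5 drops from a triple to a double bond. You can see the difference at once: the acetyl-bearing N7 ends up bonded to the cyanomethyl-bearing carbon on path 1, and to the hydrogen-bearing carbon on path 2.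

What would someone make of this fork with the drawings alone? The forecaster reasoned that the acetyl group would need more room than the methyl group on N4. It reasoned that C5 would be the open end of the alkyne and that N7 and C5 should pair up. The forecaster argued that N7 would remain the nucleophilic end of the dipole. It also thought that C5 would carry the larger accepting coefficient. The forecaster expected that path 2 would have the lower barrier, and it guessed how wide the gap would be.

The level is ωB97M-V/def2-TZVP//B3LYP-D3(BJ)/def2-SVP in the gas phase, the energies are given in electronic energy and a barrier is counted from the separated molecules, unless something else is named. The blind forecast that path 2 would have the lower barrier does not hold: the barrier in electronic energy above the separated molecules at ωB97M-V/def2-TZVP//B3LYP-D3(BJ)/def2-SVP in the gas phase on path 2, 12.8 kcal/mol, is higher than that on path 1, 6.7 kcal/mol. As to the size of the separation, the blind forecast of 2.0 kcal/mol for the gap by which path 2 would lie below the other, both barriers taken in electronic energy above the separated molecules at ωB97M-V/def2-TZVP//B3LYP-D3(BJ)/def2-SVP in the gas phase, came out 8.1 kcal/mol too large.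

So what is the separation between the two paths? The barrier in electronic energy above the separated molecules at ωB97M-V/def2-TZVP//B3LYP-D3(BJ)/def2-SVP in the gas phase of path 1 lies 6.1 kcal/mol below that of path 2. Path 1 is favoured over path 2, of the paths computed. And the products? The reaction energy in electronic energy between the separate, relaxed molecules of the two sides at ωB97M-V/def2-TZVP//B3LYP-D3(BJ)/def2-SVP in the gas phase on path 1, -68.8 kcal/mol, is lower than that on path 2, -67.4 kcal/mol.

Now walk up to each transition state, where the reacting atoms form a ring of five atoms. One note before you read the bonds: bond orders are Wiberg bond orders in the IAO basis, at B3LYP-D3(BJ)/def2-SVP. The saddle point of path 1 shows 2.11 Å for N4-C5 and 2.20 Å for N7-C3 at the transition state of path 1. N4-C5 and N7-C3 are about equally far along at the transition state of path 1. Turn to path 2. Its saddle point shows 2.25 Å for N4-C3 and 2.06 Å for N7-C5 at the transition state of path 2.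

Now set the two side by side, one question at a time. How far have the forming bonds come? The mean share of their change in bond order that the two forming bonds have made at the transition state of path 2, 30%, and that at the transition state of path 1, 30%, are about the same. Where do the two saddle points stand on their paths? The transition state is early in both paths. And how evenly do the two new bonds grow on each path? The synchronicity at the transition state of path 1, 0.94, is larger than that at the transition state of path 2, 0.88.

Finally, take the barriers once more. The barrier in electronic energy above the separated molecules at B3LYP-D3(BJ)/def2-SVP in the gas phase on path 1, 0.6 kcal/mol, is lower than that on path 2, 6.0 kcal/mol.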